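`N#Cc1ccc([N:3]=[N+:2]=[N-:5])cc1.CO[C:4]#[C:8]C`

I start with the drawing. N3 of the azide carries a benzene ring, and a cyano group sits at the opposite ring position. N2, in the middle of the chain, bears the formal plus charge. N5 is the terminal nitrogen and bears the formal minus charge. On the alkyne, C4 carries a methoxy group and C8 carries a methyl group.

I write the step out: `N#Cc1ccc([N:3]=[N+:2]=[N-:5])cc1.CO[C:4]#[C:8]C>>CO[c:4]1[n:3](-c2ccc(C#N)cc2)[n:2][n:5][c:8]1C`. The step drawn here, read from left to right, is a 1,3-dipolar cycloaddition of an azide to an alkyne.

Now I read off the changes. The drawing gives me two new bonds: N3-C4 forms, and N5-C8 forms. At the saddle point, the reacting atoms form a ring of five atoms: N3, N2, N5, C8 and C4.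

Three questions are open. How high is that saddle point? How much energy lies between the two sides? How far do those numbers differ from one level to another?

I settle the geometries now. The saddle point and the minima on both sides are optimised at B3LYP-D3(BJ)/def2-SVP, and each other level is a single point on those geometries. Unless something else is named, an energy here is an electronic energy at B3LYP-D3(BJ)/def2-SVP in the gas phase and a barrier is counted from the separated molecules. For the saddle point, the calculation finds a barrier of 12.6 kcal/mol in electronic energy above the separated molecules at B3LYP-D3(BJ)/def2-SVP in the gas phase. For the whole step I note a reaction energy of -74.3 kcal/mol in electronic energy between the separate, relaxed molecules of the two sides at B3LYP-D3(BJ)/def2-SVP in the gas phase. That pair is my reference.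

Now I take out the dispersion term and keep the basis set. On those geometries the saddle point carries a barrier of 18.6 kcal/mol in electronic energy above the separated molecules at B3LYP/def2-SVP//B3LYP-D3(BJ)/def2-SVP in the gas phase. For the whole step I get a reaction energy of -66.9 kcal/mol in electronic energy between the separate, relaxed molecules of the two sides at B3LYP/def2-SVP//B3LYP-D3(BJ)/def2-SVP in the gas phase. I write the dispersion term down on its own. At B3LYP-D3(BJ)/def2-SVP, in electronic energy, the D3(BJ) dispersion term lowers the barrier, counted from the separated molecules, by 6.0 kcal/mol.

Next I put the dispersion term back and change the basis set. The saddle point now carries a barrier of 11.5 kcal/mol in electronic energy above the separated molecules at B3LYP-D3(BJ)/6-31G(d)//B3LYP-D3(BJ)/def2-SVP in the gas phase. The whole step comes with a reaction energy of -76.2 kcal/mol in electronic energy between the separate, relaxed molecules of the two sides at B3LYP-D3(BJ)/6-31G(d)//B3LYP-D3(BJ)/def2-SVP in the gas phase. I note the shift. With B3LYP-D3(BJ)/def2-SVP as the reference, B3LYP-D3(BJ)/6-31G(d)//B3LYP-D3(BJ)/def2-SVP gives a barrier, counted from the separated molecules, that is 1.1 kcal/mol lower, in electronic energy in the gas phase.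

The final level on my list is M06-2X/def2-TZVP. Here the saddle point carries a barrier of 21.7 kcal/mol in electronic energy above the separated molecules at M06-2X/def2-TZVP//B3LYP-D3(BJ)/def2-SVP in the gas phase. The whole step comes with a reaction energy of -70.6 kcal/mol in electronic energy between the separate, relaxed molecules of the two sides at M06-2X/def2-TZVP//B3LYP-D3(BJ)/def2-SVP in the gas phase. One shift remains to write down. With B3LYP-D3(BJ)/def2-SVP as the reference, M06-2X/def2-TZVP//B3LYP-D3(BJ)/def2-SVP gives a barrier, counted from the separated molecules, that is 9.1 kcal/mol higher, in electronic energy in the gas phase.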